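`CO[c:1]1[cH:4][cH:7]o[cH:5]1.COC(=O)[CH:9]=[CH2:2]`

Start with the ring in which the bonds change. At the saddle point the reacting atoms C7, C4, C1, C5, C2 and C9 form a ring of six, and the sceptic's task is to check each link against the drawn structures. The furan `CO[c:1]1[cH:4][cH:7]o[cH:5]1` carries a methoxy group on C1, and its two carbons next to the ring oxygen are C7 and C5. The acrylate `COC(=O)[CH:9]=[CH2:2]` carries its ester group on C9, with C2 as the methylene end. In the product `COC(=O)[C@H:9]1[C@H:7]2O[C@H:5]([C:1](OC)=[CH:4]2)[CH2:2]1` C7-C9 is a new bond and C5-C2 is a new bond. C9-C2 drops to a single bond. Within the former furan, C7-C4 drops to a single bond, C1-C5 drops to a single bond, and C4-C1 rises to a double bond. The oxygen stays between C7 and C5 and so becomes a bridge in the bicyclic product. The transition state is the exo one, with the acrylate s-cis.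

What has to be known before any height is quoted? Where the structures come from, and what the height is counted from. The saddle point and the minima on both sides were optimised at B3LYP-D3(BJ)/def2-SVP; every other level is a single point on those structures. As for the convention, energies are given in electronic energy at B3LYP-D3(BJ)/def2-SVP in the gas phase, unless something else is named, and a barrier is counted from the separated molecules.

How high is the barrier at the geometry's own level, and what does each of the other levels give? For this saddle point, keeping the structures of the saddle point and of the minima on both sides as B3LYP-D3(BJ)/def2-SVP gave them, the barrier in electronic energy above the separated molecules in the gas phase is 11.7 kcal/mol at B3LYP-D3(BJ)/def2-SVP, 19.6 kcal/mol at B3LYP/def2-SVP, 12.4 kcal/mol at M06-2X/6-31G(d) and 17.2 kcal/mol at ωB97X-D/def2-TZVP.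

What does the step release? A sceptic asks this of each level in the same order. The geometry's own level yields a reaction energy in electronic energy between the separate, relaxed molecules of the two sides at B3LYP-D3(BJ)/def2-SVP in the gas phase that comes to -15.6 kcal/mol. Leaving out the dispersion term, one obtains a reaction energy in electronic energy between the separate, relaxed molecules of the two sides at B3LYP/def2-SVP//B3LYP-D3(BJ)/def2-SVP in the gas phase that comes to -8.3 kcal/mol. The next level has a reaction energy in electronic energy between the separate, relaxed molecules of the two sides at M06-2X/6-31G(d)//B3LYP-D3(BJ)/def2-SVP in the gas phase that comes to -22.0 kcal/mol. The remaining one has a reaction energy in electronic energy between the separate, relaxed molecules of the two sides at ωB97X-D/def2-TZVP//B3LYP-D3(BJ)/def2-SVP in the gas phase that comes to -17.4 kcal/mol.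

Now the shifts in the barrier, each against the level of the geometry. What does the dispersion term alone do? The calculation finds that at B3LYP-D3(BJ)/def2-SVP, in electronic energy, the D3(BJ) dispersion term lowers the barrier, counted from the separated molecules, by 7.9 kcal/mol. What of the two single-point levels with other names? For the first of them, set against B3LYP-D3(BJ)/def2-SVP, M06-2X/6-31G(d)//B3LYP-D3(BJ)/def2-SVP moves the barrier, counted from the separated molecules, by 0.6 kcal/mol, which counts as about the same, both in electronic energy in the gas phase. For the second, set against B3LYP-D3(BJ)/def2-SVP, ωB97X-D/def2-TZVP//B3LYP-D3(BJ)/def2-SVP raises the barrier, counted from the separated molecules, by 5.5 kcal/mol, both in electronic energy in the gas phase.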